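What does it take for a radical carbon on an aromatic ring to bond to the inner carbon of its own allyl group? Look at the step as drawn: `O=C(c1[c:2]c(OC[CH:9]=[CH2:4])c(c(c1)O)O)Nc1cc2c(cc[nH]2)cc1>>c1c2cc[nH]c2cc(c1)NC(=O)c1cc(O)c(O)c2OC[C@H:9]([CH2:4])[c:2]12`

Read the left side with care. C2 is the radical centre, a ring carbon drawn with no hydrogen. It has two ring neighbours: one bears the amide carbonyl, the other bears the oxygen of the allyl group. Two hydroxyl groups sit further round the ring.

Which bonds change? One bond forms, C9-C2. C4-C9, the double bond of the allyl group, becomes single. In the product, C4 is a methylene carbon outside the new ring, and it carries the radical.

The step is a closure of a five-membered ring by an aryl radical onto an allyl group.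

How far apart do C9 and C2 stand at the saddle point? The optimised structure has C9-C2 of length 2.36 Å at the saddle point, set beside C9-C2 at 1.53 Å in the path's last minimum. And what of the allyl double bond? Here the calculation finds C4-C9 measuring 1.32 Å at the reactant end of the path, C4-C9 measuring 1.34 Å at the saddle and C4-C9 measuring 1.48 Å at the end of the path.

Now you can ask about the energy. For the numbers that come next, energies are gas-phase free energy (1 atm, 298 K, low modes after Grimme), counted from the reactant-side minimum. The neural network potential OrbMol v2 supplied both energies and geometries.

So what does the new bond take? The answer to our opening question is a 2.4 kcal/mol barrier. And where does the step finish? The calculation arrives at a reaction energy that comes to -32.0 kcal/mol between the two end minima. The path began from one starting conformer. The potential stands in for ωB97M-V/def2-TZVPD.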